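Which bonds change in the step `[H]/[N:7]=[CH:1]\C=C.C[C:6](C)([NH2:3])[CH3:4]>>C[C:6](C)=[NH:3].C=C[CH:1]([NH2:7])[CH3:4]`, and how far and which way is its barrier corrected? The ring of the reacting atoms at the saddle point has six members, C1, N7, H3, N3, C6 and C4, and every changing bond lies in it. The steps classed with this one are steps that start from two molecules, taken from a public data set and computed anew; they share one pattern of bonds with it: a carbon-carbon bond forms, a hydrogen-nitrogen bond forms, a carbon-carbon bond breaks, a hydrogen-nitrogen bond breaks, a carbon-nitrogen single bond becomes a double bond and a carbon-nitrogen double bond becomes a single bond. Of a structure only the changing bonds, and which of them have an atom in common, decide on membership; 10 non-hydrogen atoms is the largest member's size.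

One molecule is a neutral imine: C1 carries a hydrogen and a vinyl group and is doubly bonded to N7, which carries one hydrogen. The other is neutral tert-butylamine: C6 carries three methyl groups, one of them with the carbon C4, and the amino nitrogen N3, which carries H3 and one further hydrogen. Two bonds form, C4-C1 and H3-N7. Two bonds break, C6-C4 and N3-H3. C6-N3 rises to a double bond, and C1-N7 drops to a single bond. The products are two new molecules. In the amine, C1 now bears the methyl group of C4, a hydrogen, the vinyl group and N7, and N7 bears two hydrogens. In the new imine, C6 bears two methyl groups and a double bond to N3, which bears one hydrogen.

The two barriers are taken from the separated molecules; one level serves throughout, B3LYP-D3(BJ)/def2-SVP, for geometries and harmonic frequencies too; free energies are for ideal gases at 1 atm each, 298.15 K; in this class two molecules meet at the saddle point. Zero-point energy, thermal enthalpy and entropy all change on the way up; the first two changes, and minus the temperature times the third, make the electronic barrier a free energy of activation. In electronic energy the barrier is 64.6 kcal/mol, in free energy 72.9 kcal/mol: this step's correction comes to +8.3 kcal/mol. The entropy term alone comes to +11.4 kcal/mol: at the saddle point two molecules move as one unit, and free motion has turned into vibration. Among 91 steps of this class the correction runs from +8.4 kcal/mol to +11.7 kcal/mol in four cases of five, with +10.5 kcal/mol as its median; the step told here lies under that range. Adding 10.5 kcal/mol to the electronic barrier of each of these steps gave the one in free energy to within 2.1 kcal/mol in at least four cases in five: the margin to keep. This step's own sum, 75.1 kcal/mol, misses the computed 72.9 kcal/mol by 2.2 kcal/mol: outside the margin. This step's electronic barrier is better taken from ωB97M-V/def2-TZVP, which on the same geometries gives 77.1 kcal/mol.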